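`CC[C:6]#[N+:4][O-:2].C[C:8](C(F)(F)F)=[CH2:5]`

Notes to self on this step, structures before anything else. On one side C6 carries an ethyl group and is triply bonded to N4; N4 carries the positive formal charge, and O2, bonded to N4, carries the negative one. On the other side C8 carries a methyl group and a trifluoromethyl group and is double-bonded to C5, a methylene end with two hydrogens and nothing else on it. C8 itself has no hydrogen. Written out with labels: `CC[C:6]#[N+:4][O-:2].C[C:8](C(F)(F)F)=[CH2:5]>>CC[C:6]1=[N:4][O:2][CH2:5][C@:8]1(C)C(F)(F)F`.

The step drawn here, read from left to right, is a 1,3-dipolar cycloaddition of a nitrile oxide to an alkene.

Two bonds form, C6-C8 and O2-C5. The product as drawn has a five-membered ring. Going round it gives C6, N4, O2, C5, C8 and back to C6. C8-C5 drops to a single bond. C6-N4 is drawn triple on the left and double on the right. The formal charges on N4 and O2 are gone from the drawing on the right. C8 ends with four carbon neighbours: the methyl carbon, the trifluoromethyl carbon, C5 and C6. The ethyl group stays on C6 in the drawing.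

Ground rules before any numbers: here the level is B3LYP-D3(BJ)/def2-SVP in the gas phase, energies are told in electronic energy and a barrier is measured from the complex of the two partners, save where something else is named. Bond orders are Wiberg bond orders in the IAO basis.

Along the path, the atoms to watch are C6 and C8, and O2 and C5: once 26% of the stretch of the path in which the bonds change lies behind, the electronic energy at B3LYP-D3(BJ)/def2-SVP in the gas phase has come to 16.2 kcal/mol above the complex of the two partners; C6-C8 measures 2.42 Å (bond order 0.14), O2-C5 measures 2.32 Å (0.16).

Where does the transition state lie? The transition state lies at 40% of the stretch of the path in which the bonds change.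

How high does it stand? The calculation finds an 18.0 kcal/mol barrier in electronic energy above the complex of the two partners at B3LYP-D3(BJ)/def2-SVP in the gas phase. Beside that stands a 20.3 kcal/mol barrier in electronic energy above the complex of the two partners at ωB97M-V/def2-TZVP//B3LYP-D3(BJ)/def2-SVP in the gas phase.

Is that position early or late? Early or late is judged here by the bond orders: on average the two forming bonds have come 30% of their way at the transition state (early under 40%, late over 60%), which makes it early; the place on the way, in per cent of the stretch, is a second measure.

The path runs in one stage.

Back to C6-C8 and O2-C5: once 99% of the stretch of the path in which the bonds change lies behind, the electronic energy at B3LYP-D3(BJ)/def2-SVP in the gas phase has come to 22.8 kcal/mol below the complex of the two partners; C6-C8 measures 1.65 Å (bond order 0.90), O2-C5 measures 1.54 Å (0.89).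

The path goes on beyond the point at 99% of that stretch: the energy there is still 10.7 kcal/mol above the minimum at the product end of the path. The step as a whole comes out at a reaction energy of -33.5 kcal/mol in electronic energy between the minima at the two ends of the path at B3LYP-D3(BJ)/def2-SVP in the gas phase. On the same geometries the more reliable ωB97M-V/def2-TZVP gives this step a reaction energy of -41.4 kcal/mol.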